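`N#C[C:8]1(C#N)[CH2:1][N:5]1c1cc(F)cc(F)c1`

Let us start with what we can read off the board. We have a ring of three atoms: C8, C1 and N5. C8 carries two cyano groups, N5 carries a phenyl ring with two fluorines, both meta to the nitrogen, and C1 is a plain methylene with two hydrogens and nothing else. We write the step as drawn: `N#C[C:8]1(C#N)[CH2:1][N:5]1c1cc(F)cc(F)c1>>N#C[C-:8](C#N)[N+:5](c1cc(F)cc(F)c1)=[CH2:1]`

As drawn, from left to right, this step is a ring opening of an aziridine to an azomethine ylide.

On the right-hand side the ring is gone. C8-C1 breaks, N5-C1 rises to a double bond, and no new bond forms between atoms that were apart. C8 now bears a formal negative charge and N5 a formal positive one.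

Before we look at any energy, let us follow the forecaster through the structures. The forecaster reasoned that no new bond pays for the break, so the whole cost should lie in losing C8-C1. The forecaster expected the two cyano groups to spread the negative charge developing on C8. That should bring the barrier below that of a bare aziridine. The forecaster thought the aryl ring could help at the positive end, and it judged that the two fluorines would temper that help. The methylene at C1 would offer no help of its own. The forecaster reasoned that the open form should lie above the closed ring.

Now we need energies, so we fix our convention. Unless something else is named, an energy here is an electronic energy at ωB97M-V/def2-TZVP on geometries from B3LYP-D3(BJ)/def2-SVP in the gas phase, and a barrier is counted from the reactant at its lowest located minimum.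

For the opening of the ring, the calculation gives a barrier of 33.3 kcal/mol in electronic energy above the reactant at its lowest located minimum at ωB97M-V/def2-TZVP//B3LYP-D3(BJ)/def2-SVP in the gas phase. The blind forecast of 27.0 kcal/mol for the barrier in electronic energy above the reactant at its lowest located minimum at ωB97M-V/def2-TZVP//B3LYP-D3(BJ)/def2-SVP in the gas phase came out 6.3 kcal/mol too low.

Let us now walk along the ladder of energy kinds, one rung at a time, starting from that bare figure. Zero-point energy is the vibrational energy that a molecule retains even at absolute zero. With that term in place we have a barrier of 31.8 kcal/mol in electronic energy with zero-point energy above the reactant at its lowest located minimum at ωB97M-V/def2-TZVP//B3LYP-D3(BJ)/def2-SVP in the gas phase.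

The next rung on our board holds a barrier of 31.9 kcal/mol in enthalpy above the reactant at its lowest located minimum at ωB97M-V/def2-TZVP//B3LYP-D3(BJ)/def2-SVP in the gas phase.

Next comes a barrier of 31.7 kcal/mol in free energy (harmonic, 1 atm) above the reactant at its lowest located minimum at ωB97M-V/def2-TZVP//B3LYP-D3(BJ)/def2-SVP in the gas phase.

Swapping the treatment of the low modes gives a barrier of 31.7 kcal/mol in free energy (low modes after Grimme, 1 atm) above the reactant at its lowest located minimum at ωB97M-V/def2-TZVP//B3LYP-D3(BJ)/def2-SVP in the gas phase.

Changing the standard state brings us to a barrier of 31.7 kcal/mol in free energy (harmonic, 1 M) above the reactant at its lowest located minimum at ωB97M-V/def2-TZVP//B3LYP-D3(BJ)/def2-SVP in the gas phase.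

The last corner of that square is a barrier of 31.7 kcal/mol in free energy (low modes after Grimme, 1 M) above the reactant at its lowest located minimum at ωB97M-V/def2-TZVP//B3LYP-D3(BJ)/def2-SVP in the gas phase.

Where does the step lead? Read straight off the optimisation, it comes to a 0.4 kcal/mol reaction energy in electronic energy between the minima at the two ends of the path at B3LYP-D3(BJ)/def2-SVP in the gas phase.

On those same geometries the answer becomes an 8.7 kcal/mol reaction energy in electronic energy between the minima at the two ends of the path at ωB97M-V/def2-TZVP//B3LYP-D3(BJ)/def2-SVP in the gas phase.

A second way of counting brings an 8.7 kcal/mol reaction energy in electronic energy between the separate, relaxed molecules of the two sides at ωB97M-V/def2-TZVP//B3LYP-D3(BJ)/def2-SVP in the gas phase.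

The blind forecast of 9.0 kcal/mol for the reaction energy in electronic energy between the separate, relaxed molecules of the two sides at ωB97M-V/def2-TZVP//B3LYP-D3(BJ)/def2-SVP in the gas phase came out 0.3 kcal/mol too high, which counts as a hit.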